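`O=c1o[cH:6][cH:8][cH:3][c:7]1F.C1CC1[C:2]#[CH:9]>>O=C1O[C@@H:6]2[CH:8]=[CH:3][C@@:7]1(F)[CH:9]=[C:2]2C1CC1`

`O=c1o[cH:6][cH:8][cH:3][c:7]1F.C[Si](C)(C)[C:2]#[CH:9]>>C[Si](C)(C)[C:2]1=[CH:9][C@:7]2(F)C(=O)O[C@H:6]1[CH:8]=[CH:3]2`

The pair shown is made of two reactions of a single class: from left to right as drawn, a Diels-Alder reaction of a 2-pyrone with an alkyne each time.

Same in both: the left-hand side starts from one pyrone, a six-membered ring running from the ring oxygen through the carbonyl carbon to C7, which carries fluorine, then on through C3 and C8 to C6, which closes back onto the ring oxygen. Its partner on the left is a terminal alkyne, with C2 triple-bonded to C9 and a hydrogen on C9. The right-hand side of each reaction is one bicyclic molecule with C6 and C7 as bridgeheads. Note for later: the same changes apply to the cyclopropyl member and the trimethylsilyl member. Two bonds form, C7-C9 and C6-C2. C7-C3 drops to a single bond, and so does C8-C6. C3-C8 rises to a double bond. C9-C2 is triple on the left and double on the right. Nothing breaks as drawn.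

The one changed group is on C2: a cyclopropyl ring in the cyclopropyl member, a trimethylsilyl group, attached through silicon, in the trimethylsilyl member. On both sides it sits directly on C2, an atom whose bonds change. On the right-hand side, that places it next to C6 and next to C9.

The four numbers rest on the structures optimised at B3LYP-D3(BJ)/def2-SVP; only the level changes; the reaction energies stay electronic and in the gas phase; for both members the reaction energy is taken between the separate, relaxed molecules of the two sides, right-hand side less left-hand side; reaction energies are ranked with their signs, the more negative being the lower, and not ranked at 1.0 kcal/mol or less apart.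

The reaction energies at B3LYP-D3(BJ)/def2-SVP are -37.9 kcal/mol (the cyclopropyl member) and -33.0 kcal/mol (the trimethylsilyl member): the cyclopropyl member is lower in reaction energy by 4.9 kcal/mol.

At ωB97M-V/def2-TZVP, -40.7 kcal/mol is computed as the reaction energy of the cyclopropyl member, -34.5 kcal/mol as that of the trimethylsilyl member: a difference of 6.2 kcal/mol, and the cyclopropyl member lies lower.

The difference, the trimethylsilyl member's reaction energy less the cyclopropyl member's, is what a formal exchange would cost or give: the trimethylsilyl member's reaction forwards together with the cyclopropyl member's backwards.

Putting ωB97M-V/def2-TZVP in place of B3LYP-D3(BJ)/def2-SVP shifts the cyclopropyl member's reaction energy by -2.8 kcal/mol and the trimethylsilyl member's by -1.5 kcal/mol: the difference goes from +4.9 kcal/mol to +6.2 kcal/mol, a change of 1.3 kcal/mol.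

The count for this class covers 533 pairs built from 315 reactions: a reaction energy shifts by 1.9 kcal/mol in the median, a difference by 0.4 kcal/mol (sizes only); eight in ten differences change by 0.9 kcal/mol at most; 414 pairs can be ranked at B3LYP-D3(BJ)/def2-SVP, and at ωB97M-V/def2-TZVP the ranking is unchanged in 391, reversed in none and lost, as too close, in 23; that count includes this pair.

In the case of one more pair from this class, the difference at ωB97M-V/def2-TZVP can be put equal to the one at B3LYP-D3(BJ)/def2-SVP, a rule that is off by 0.9 kcal/mol or less eight times out of ten; the ranking is kept in 391 of 414 ranked pairs; for a single reaction energy the median shift is 1.9 kcal/mol, two times the difference's 0.4 kcal/mol or more; the 0.9 kcal/mol reflects how the differences scatter, not how accurate either level is.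

In this pair the difference changes by 1.3 kcal/mol, outside the rule's 0.9 kcal/mol; at B3LYP-D3(BJ)/def2-SVP as at ωB97M-V/def2-TZVP, the lower reaction energy belongs to the cyclopropyl member.

How often such an estimate holds was counted on some computed cases of the class; for further cases it may hold less often.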